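`Cc1ccc([N:5]([C:6](C)=[O:3])[SiH3:9])cc1`

Take the left-hand structure and read it atom by atom, as you would at the board. Which groups sit on the nitrogen, N5? There are three: the silyl group, whose silicon Si9 carries three hydrogens; a benzene ring with a methyl group para to N5; and the acetyl carbon C6. What stands next to N5, then? That acetyl carbon, C6, which bears a methyl group and the doubly bonded oxygen O3. The oxygen O3 carries nothing else in this structure.

Now write out the reaction with its labels: `Cc1ccc([N:5]([C:6](C)=[O:3])[SiH3:9])cc1>>Cc1ccc(/[N:5]=[C:6](\C)[O:3][SiH3:9])cc1`.

As drawn, from left to right, this step is a 1,3-shift of a silyl group from nitrogen to oxygen.

What must you do to the bonds to get from one side to the other? Count them off. Si9-O3 forms: the oxygen, which has no silicon on it in the reactant, carries the silyl group in the product. Si9-N5 breaks: the nitrogen gives that silyl group up. That makes one bond formed and one broken, and both of them are bonds to silicon.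

And what happens on the path between N5 and O3, through C6? N5-C6, drawn as a single bond in the reactant, rises to a double bond. C6-O3, drawn as a double bond in the reactant, drops to a single bond. All four changes fall on the same four atoms: Si9, N5, C6 and O3.

What do you find on those atoms in the product? N5 now has two neighbours, C6 and the benzene ring. O3 has two as well, C6 and Si9. C6 has three: N5, O3 and the carbon of its methyl group.

Which groups come through untouched? The methyl group stays on C6, the benzene ring with its own methyl group stays on N5, and the three hydrogens stay on Si9. No hydrogen changes its atom anywhere in the step. One molecule goes in and one comes out, with the same atoms on both sides, so the two structures are isomers. Both are neutral, with no formal charge on any atom.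

A bond's progress is the share made of its change in Wiberg bond order from end to end of the path; the energies, electronic, in the gas phase, at B3LYP-D3(BJ)/def2-SVP, count from the minimum at the reactant end of the path.

The barrier comes to 12.5 kcal/mol, the reaction energy to +3.4 kcal/mol.

The saddle point has Si9-O3 at 1.93 Å (bond order 0.45) and Si9-N5 at 2.03 Å (bond order 0.46).

There the two forming and breaking bonds have come 52% of their way on the mean; in its class, 120 steps computed alike, the median is 51% and eight of ten lie between 48% and 55%: this step lies inside that span.

Of these steps the half with a reaction energy of +4.6 kcal/mol or under has its saddle points at a median of 49%, the other half at 52%: 3 points apart, the less uphill half the less far along, but step by step the tie is weak (a correlation of +0.49 between reaction energy and progress; under +0.50): in this class the two halves do not part clearly; this step is of the less uphill half.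

Three classes, computed alike and ordered by their median reaction energies, each with that median and, behind it, the median of how far the bonds have come at its saddle points: 127 steps of the kind a 1,3-dipolar cycloaddition of an azomethine ylide to an alkyne: -67.6 kcal/mol, 21%; 53 steps of the kind a [2+2] cycloaddition of a ketene with an alkene to a cyclobutanone: -28.4 kcal/mol, 41%; this step's own class, 120 steps: +4.6 kcal/mol, 51%.

Within 4 points of the median of this step's class: there lie eight of ten or more of its steps, and so much a next step of the class has to allow for.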